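`C[C:2]1=[C:3](c2cccc(C#N)c2)[CH2:5]S[CH2:9]1>>C[c:2]1[c:3](-c2cccc(C#N)c2)[cH:5]s[cH:9]1.[H][H]`

`C[C:2]1=[C:3](Br)[CH2:5]S[CH2:9]1>>C[c:2]1[c:3](Br)[cH:5]s[cH:9]1.[H][H]`

Each of the two reactions drawn here, read from left to right, is a loss of dihydrogen from a five-membered ring (a 1,4-elimination across the ring).

The single change between the two structures is the group on C3: the 3-cyanophenyl member carries there a benzene ring bonded through one of its carbons, with a cyano group at the meta position, and the bromo member carries a bromine atom. Everything else is common to both. Each reactant is a dihydrothiophene: a five-membered ring of one sulfur atom and four carbons, running C5, C3, C2, C9, with sulfur closing the ring between C9 and C5. A double bond joins C2 and C3, and C2 bears a methyl group. C5 and C9 are the methylene carbons flanking sulfur. In both members, H5 leaves C5 and H9 leaves C9: the H5-C5 and C9-H9 bonds break and the H5-H9 bond forms. Within the ring, C5-C3 rises to a double bond, C2-C9 rises to a double bond, and C3-C2 drops to a single bond. C3 keeps all its neighbours; it lies next to C5, a carbon that gives up a hydrogen, and C2 separates it from C9. The products are dihydrogen and a thiophene bearing the methyl group on C2 and the member's own group on C3.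

No lower barrier is named where the two lie within 1.0 kcal/mol; the zero of both barriers is the reactant at its lowest located minimum; both kinds of energy are computed on one set of geometries, optimised at B3LYP-D3(BJ)/def2-SVP, with the harmonic frequencies from there; the level B3LYP-D3(BJ)/def2-SVP and the gas phase apply to every barrier here; for the free energies every molecule counts as an ideal gas at 1 atm and 298.15 K. The barriers in electronic energy are 59.3 kcal/mol for the 3-cyanophenyl member and 61.9 kcal/mol for the bromo member; the 3-cyanophenyl member's is the lower by 2.6 kcal/mol. For the 3-cyanophenyl member the barrier in free energy is 55.5 kcal/mol, for the bromo member it is 57.5 kcal/mol: the two lie 2.0 kcal/mol apart, and the 3-cyanophenyl member has the lower barrier. The change from electronic energy to free energy moves the 3-cyanophenyl member's barrier by -3.8 kcal/mol and the bromo member's by -4.4 kcal/mol: the gap (the bromo member's barrier less the 3-cyanophenyl member's) goes from +2.6 kcal/mol to +2.0 kcal/mol and so moves by 0.6 kcal/mol. Across 245 counted pairs of 213 reactions in this class, 4.0 kcal/mol is the median size of a barrier's move and 0.3 kcal/mol that of a gap's; eight of ten gaps move by 0.6 kcal/mol or less; counted over the 72 pairs whose gap is called in electronic energy: the same order in free energy in 52, the other order in none, too close to call in 20; this pair is among those counted. If a further pair of this class is in question, carry the gap over from electronic energy to free energy unchanged and allow 0.6 kcal/mol, which covers eight cases of ten; a barrier by itself moves by 4.0 kcal/mol in the median, at least twice as far as a gap (0.3 kcal/mol); how true the harmonic treatment is lies outside these numbers. For this pair the gap's move is 0.6 kcal/mol: within the 0.6 kcal/mol that covers eight cases of ten; and the order stands: the lower barrier is the 3-cyanophenyl member's in electronic energy and in free energy.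

How often such an estimate holds was counted on some computed cases of the class; for further cases it may hold less often.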